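Notes to self on the cycloaddition of `Cl[C:4]#[N+:5][N-:6]c1ccccc1` with `C[C:3]#[C:8]C=O`, giving `C[c:3]1[c:4](Cl)[n:5][n:6](-c2ccccc2)[c:8]1C=O`.

Bonds to keep track of, by label. C4-C3 forms and N6-C8 forms; those are the two new bonds, and nothing is marked as breaking. C4-N5 is drawn triple in the reactant and sits inside the product ring with a reduced order. C3-C8 is the triple bond of the alkyne and ends up as a ring bond of the product. The reacting atoms C3, C4, N5, N6 and C8 form a ring of five atoms at the transition state.

Who carries what, read off the drawings: C4 bears the chlorine, N6 bears the phenyl group and the formal negative charge, N5 the formal positive charge. On the alkyne, C3 bears the methyl group and C8 the aldehyde group. In the product the chlorine-bearing carbon is therefore next to the methyl-bearing carbon, and the phenyl-bearing nitrogen is next to the carbon with the aldehyde group.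

Questions for the walk along the path. Where do the atoms of the two new bonds stand near the start of the stretch? Where does the transition state lie? How high is the barrier? Do C4-C3 and N6-C8 change together or one after the other? Is there one stage or are there two?

Conventions, so I do not mix things up later: bond orders are Wiberg bond orders in the IAO basis. For the energies, what follows is electronic energy at B3LYP-D3(BJ)/def2-SVP in the gas phase wherever nothing else is named, with each barrier counted from the complex of the two partners.

Start at the reactant end and look at the two gaps, carbon to carbon and nitrogen to carbon. In the calculation, 2% into the stretch of the path in which the bonds change, the electronic energy at B3LYP-D3(BJ)/def2-SVP in the gas phase stands at 3.5 kcal/mol above the complex of the two partners; C4-C3 is 2.52 Å long (bond order 0.11), N6-C8 is 2.80 Å long (0.04).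

Next thing to locate is the top of the profile. On the computed path the transition state comes at 12% of the stretch of the path in which the bonds change. As for its character, judged by how far the bond changes have come, the transition state is early. The climb itself comes out as a barrier in electronic energy above the complex of the two partners at B3LYP-D3(BJ)/def2-SVP in the gas phase that comes to 4.2 kcal/mol. A single-point check on the same geometries yields a barrier in electronic energy above the complex of the two partners at ωB97M-V/def2-TZVP//B3LYP-D3(BJ)/def2-SVP in the gas phase that comes to 6.7 kcal/mol.

Past the top, the thing to watch is each new bond separately, and where each one crosses its midpoint. For the carbon-carbon contact, C4-C3 reaches half of its change at 34% of the stretch of the path in which the bonds change. For the nitrogen-carbon contact, N6-C8 reaches half of its change at 67% of that stretch.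

Now go toward the product end and compare the same two distances and bond orders again, with the energy alongside. The optimised path shows that 74% into the stretch of the path in which the bonds change, the electronic energy at B3LYP-D3(BJ)/def2-SVP in the gas phase stands at 40.9 kcal/mol below the complex of the two partners; C4-C3 is 1.49 Å long (bond order 1.05), N6-C8 is 1.90 Å long (0.73).

On the number of stages, the path has a single stage.

That leaves the question of sequence for the two new bonds: along the path C4-C3 changes before N6-C8.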